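A: Start with what is drawn. The reactant is `CC(=C\N)/N=N\N`, with labels `C[C:7](/[N:2]=[N:5]\[NH2:9])=[CH:3]\N`. C7 carries a methyl group and the nitrogen N2. C3 carries an amino group and one hydrogen. N2 is doubly bound to N5, and N5 bears the amino nitrogen N9.

B: And the product?

A: It is `C[C:7](=[N+:2]=[N-:5])[CH:3](N)[NH2:9]`. N9 now sits on C3, so that carbon holds two amino groups. C7 keeps its methyl group and is drawn with a double bond to N2, which has a formal positive charge, while N5 has a formal negative one.

B: Then the list of changes is short. N9-C3 forms. N9-N5 breaks. C7-C3 drops to a single bond, and C7-N2 rises to a double bond.

A: Yes, and the reacting atoms N9, N5, N2, C7 and C3 make a ring of five atoms at the transition state.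

B: What would one expect from the structures alone?

A: The forecaster pictured a single shift of the amino group through that ring, and it expected no intermediate on the way. The forecaster judged C3 to be a reluctant partner for N9, since C3 already bears a donor nitrogen. It reasoned that the product should lie above the conjugated reactant, so the transition state would come late. The forecaster argued that losing the nitrogen-nitrogen bond would be only partly repaid by the new carbon-nitrogen bond, so the climb should be costly. It thought N5 would be steadied as the end of the diazo group, so the rupture should run ahead of the bond making.

B: Before any number, what are the conventions?

A: For the energies, barriers are counted from the minimum at the reactant end of the path; unless something else is named they are given in electronic energy, in the gas phase, at B3LYP-D3(BJ)/def2-SVP. And by bond order is meant the Wiberg bond order in the IAO basis.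

B: Where along the path does it pay to look at N9 between its two partners?

A: Close behind the top of the hill: 51% into the stretch of the path in which the bonds change, the electronic energy at B3LYP-D3(BJ)/def2-SVP in the gas phase stands at 26.7 kcal/mol above the minimum at the reactant end of the path; N9-C3 is 1.90 Å long (bond order 0.54), N9-N5 is 1.48 Å long (0.96).

B: How do the two bonds stand to each other in sequence?

A: The blind forecast that N9-N5 would change before N9-C3 along the path does not hold: along the path N9-N5 lags behind N9-C3.

B: Is there any pause between them?

A: On the number of stages, the forecast that the path would run in one stage holds: along the path the bonds change in one stage.

B: Now the end of the stretch, where N9 should have changed hands. What do the two distances look like there?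

A: At that end, 99% into the stretch of the path in which the bonds change, the electronic energy at B3LYP-D3(BJ)/def2-SVP in the gas phase stands at 2.1 kcal/mol above the minimum at the reactant end of the path; N9-C3 is 1.45 Å long (bond order 1.02), N9-N5 is 2.36 Å long (0.14).

B: Where does the saddle point lie?

A: Regarding its position, the blind forecast that the transition state would be late does not hold: judged by how far the bond changes have come, the transition state is early.

B: And how high is it?

A: The path passes over a 27.2 kcal/mol barrier in electronic energy above the minimum at the reactant end of the path at B3LYP-D3(BJ)/def2-SVP in the gas phase. A single point on the same geometry yields a 28.8 kcal/mol barrier in electronic energy above the minimum at the reactant end of the path at ωB97M-V/def2-TZVP//B3LYP-D3(BJ)/def2-SVP in the gas phase.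

B: How does that compare with the blind figure?

A: For the height, the blind forecast of 38.0 kcal/mol for the barrier in electronic energy above the minimum at the reactant end of the path at B3LYP-D3(BJ)/def2-SVP in the gas phase came out 10.8 kcal/mol too high.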